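Across `COc1ccc(/[CH:1]=[CH:4]/[CH2:7][S:5][C:9]#[N:3])cc1>>COc1ccc([C@H:1]([CH:4]=[CH2:7])[N:3]=[C:9]=[S:5])cc1`, N3-C1 forms and S5-C7 breaks. The step drawn here, read from left to right, is a [3,3]-sigmatropic rearrangement of an allylic cyanate or thiocyanate to an isocyanate or isothiocyanate.

The reactant `COc1ccc(/[CH:1]=[CH:4]/[CH2:7][S:5][C:9]#[N:3])cc1` is an allylic thiocyanate. Its chain runs from a benzene ring through C1, C4 and C7 to S5, and on through C9 to N3. C1 and C4 are the two carbons of the alkene, drawn trans, and each carries one hydrogen. C1 also carries the aryl group, a benzene ring with a methoxy group para to the ring carbon bonded to C1. C7 is a methylene group, bonded to C4 on one side and to S5 on the other. S5 links C7 to the cyano group, whose carbon is C9 and whose nitrogen is N3. In the reactant N3 is a terminal atom, bonded to C9 alone.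

The product `[CH2:7]=[CH:4][C@H:1]([N:3]=[C:9]=[S:5])c1ccc(OC)cc1` is an isomer of the reactant, and it is an isothiocyanate. N3-C1 is the new bond, and it joins the nitrogen of the cyano group to the aryl-bearing alkene carbon. S5-C7 breaks, which leaves S5 as the terminal atom, bonded to C9 alone. Four further bonds change their order in the drawn structures. C9-S5 rises to a double bond, and N3-C9 goes from a triple to a double bond, so that C9 stands between two double bonds in the new isothiocyanate group. C7-C4 rises to a double bond, and C4-C1 drops to a single bond, so that the alkene moves along the chain and ends as a vinyl group with C7 as its methylene terminus.

C1 changes the most in its surroundings: it keeps its hydrogen and its aryl group, and it now also bears the vinyl group and N3. These are four different groups, and C1 is drawn as a stereocentre in the product. The methoxy group and the benzene ring are the same on both sides of the arrow.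

At the saddle point the reacting atoms C1, C4, C7, S5, C9 and N3 form a ring of six atoms.

A bond's progress is the share made of its change in Wiberg bond order from end to end of the path; the energies, electronic, in the gas phase, at B3LYP-D3(BJ)/def2-SVP, count from the minimum at the reactant end of the path. The step has a barrier of 16.7 kcal/mol and a reaction energy of -5.2 kcal/mol. At the saddle point N3-C1 measures 2.11 Å (bond order 0.32) and S5-C7 measures 2.91 Å (bond order 0.17). On the mean the two forming and breaking bonds have come 57% of their way at the saddle point; the 162 steps of its class computed alike show a median of 38%, eight of ten between 34% and 41%: this step lies over the upper end of that span. Cut in two at their median reaction energy, -29.8 kcal/mol, these steps part so: the more downhill half has its saddle points at a median of 36%, the other half at 40%: in this class the bonds have come less far at the saddle points of the more downhill steps; this step is of the less downhill half. Beside two other classes computed alike, from the most downhill on, each with its median reaction energy and the median of how far the bonds have come at its saddle points: 145 steps of the kind a 1,3-dipolar cycloaddition of an azide to an alkyne: -66.6 kcal/mol, 22%; this step's own class, 162 steps: -29.8 kcal/mol, 38%; 408 steps of the kind a cheletropic loss of sulfur dioxide from a 3-sulfolene to a diene: +1.1 kcal/mol, 54%. Eight of ten or more of the steps of this step's class keep within 4 points of its median; allow for as much on a next step of the class; less far the more downhill that next step is. With the geometries unchanged, a better level, ωB97M-V/def2-TZVP, gives this step a barrier of 25.1 kcal/mol. For steps of this kind ωB97M-V/def2-TZVP puts the reaction energy about 6 kcal/mol higher than B3LYP-D3(BJ)/def2-SVP does, which would make it about +1 kcal/mol for this step. At ωB97M-V/def2-TZVP the median reaction energy for this step's class would be about -24 kcal/mol in place of -29.8 kcal/mol. At ωB97M-V/def2-TZVP the median reaction energy for the cheletropic loss of sulfur dioxide from a 3-sulfolene to a diene would be about +14 kcal/mol in place of +1.1 kcal/mol.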